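What exactly changes in this step when the two molecules join, and what sits at each reacting atom?

Read the groups at the reacting atoms off the drawing: `[CH:2]#[N+:5][NH-:9].C1CC1[CH:6]=[CH2:7]>>C1CC1[C@@H:6]1[NH:9][N:5]=[CH:2][CH2:7]1`. As drawn, from left to right, this step is a 1,3-dipolar cycloaddition of a nitrile imine to an alkene. The first molecule, `[CH:2]#[N+:5][NH-:9]`, is a chain of three atoms: C2 bears one hydrogen and a triple bond to N5, N5 bears a formal positive charge, and N9 bears one hydrogen and a formal negative charge. The second molecule, `[CH2:7]=[CH:6]C1CC1`, is an alkene: C6 bears one hydrogen and a cyclopropyl group, and C7 is a methylene end. The product, `[CH:2]1=[N:5][NH:9][C@@H:6](C2CC2)[CH2:7]1`, is a neutral five-membered ring with two neighbouring nitrogens. New on this side are two bonds, C2-C7 and N9-C6. Gone are the triple bond C2-N5, now a double bond, and the double bond C7-C6, which drops to a single bond. The formal charges on N5 and N9 are gone as well. C6 is now a stereocentre, bonded to N9, C7, the cyclopropyl group and one hydrogen, with the configuration as drawn.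

Both levels are run on one set of geometries, from B3LYP-D3(BJ)/def2-SVP; the energies are electronic, in the gas phase; by reaction energy is meant the difference between the separate, relaxed molecules of the two sides. This step's reaction energy is -57.8 kcal/mol at B3LYP/def2-SVP and -63.2 kcal/mol at B3LYP-D3(BJ)/def2-SVP: the reaction energy shifts by -5.4 kcal/mol. Among the 323 steps counted for this class, the same change of level shifts the reaction energy by -7.1 kcal/mol in the median, by -9.2 kcal/mol to -5.6 kcal/mol in eight of ten; among those counted, this step lies over that span. As to a further step of the class, take 7.1 kcal/mol off its reaction energy at B3LYP/def2-SVP to estimate the one at B3LYP-D3(BJ)/def2-SVP, give or take 2.1 kcal/mol, that span's farthest reach from its median; such a margin covers the move from one level to the other and says nothing of the error left at the second. On this step: -57.8 kcal/mol less 7.1 kcal/mol gives -64.9 kcal/mol; at B3LYP-D3(BJ)/def2-SVP the calculation gives -63.2 kcal/mol; the two values lie 1.7 kcal/mol apart, inside the margin; a step beyond the span's end nearer the median can still lie inside the margin, which is the span's longer side.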